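`C/[N:1]=[CH:6]/C.C[NH:5][CH2:2]C`

As drawn, N1 of the imine `C/[N:1]=[CH:6]/C` bears a methyl group and is doubly bonded to C6, and C6 bears a methyl group and one hydrogen. In the secondary amine `C[NH:5][CH2:2]C`, N5 bears a methyl group, one hydrogen and an ethyl group. The methylene carbon of that ethyl group is C2, which carries a methyl group and two hydrogens. The whole step is drawn as `C/[N:1]=[CH:6]/C.C[NH:5][CH2:2]C>>C[N:1]([C@H:6](C)[NH:5]C)[CH2:2]C`. What is called its class here: steps of two public data sets, computed anew, whose bonds form, break and change in order between the same elements and in the same pattern as this one's.

All three structures are drawn neutral, and none of them contains a ring. Beyond N1, the atom C6 bears only carbon and hydrogen; beyond N5, the atom C2 likewise bears only carbon and hydrogen. The step carries the ethyl group from one nitrogen to the other and joins the amine nitrogen to the imine carbon. Two bonds form in this step, N5-C6 and C2-N1, and one bond breaks, C2-N5. C6-N1 drops to a single bond. The hydrogen on N5 is present on both sides of the arrow, and the hydrogen on C6 is too, so no hydrogen changes its atom.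

What is new in the product is a carbon bearing two nitrogens: C6 now holds N1, N5, a methyl group and one hydrogen, and it is drawn as a stereocentre. N1 now bears three carbons, namely its methyl group, C2 and C6. N5 bears C6, its methyl group and its hydrogen. At the saddle point the reacting atoms N1, C2, N5 and C6 form a ring of four atoms.

Geometries from B3LYP-D3(BJ)/def2-SVP; on them electronic energies in the gas phase, barriers from the separated molecules. This step's barrier reads 74.9 kcal/mol at B3LYP/def2-SVP and 67.0 kcal/mol at B3LYP-D3(BJ)/def2-SVP, a move by -7.9 kcal/mol. Of its class 106 steps are computed alike: for them that move has a median of -6.7 kcal/mol, and eight of ten lie between -8.1 kcal/mol and -5.1 kcal/mol: this step lies inside that span. In eight of ten or more of these steps the class's median, added to the barrier at B3LYP/def2-SVP, gave the barrier at B3LYP-D3(BJ)/def2-SVP to within 1.6 kcal/mol: on a next step of the class computed alike allow for that much. For this step the sum is 68.2 kcal/mol and the barrier at B3LYP-D3(BJ)/def2-SVP 67.0 kcal/mol: 1.2 kcal/mol apart, within the allowance; taken as it is, the barrier at B3LYP/def2-SVP misses that at B3LYP-D3(BJ)/def2-SVP by 7.9 kcal/mol; this step is itself among the 106 steps counted.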